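The methylsulfonyl member is drawn as `C[C@@]1(S(C)(=O)=O)C[C@@H:5]2[N:6]=[N:4][C@H:7]1[CH:2]=[N:1]2>>C[C@@]1(S(C)(=O)=O)C[CH:5]=[N:1][CH:2]=[CH:7]1.[N:4]#[N:6]`, the acetyl member as `CC(=O)[C@@]1(C)C[C@H:5]2[N:6]=[N:4][C@@H:7]1[CH:2]=[N:1]2>>CC(=O)[C@@]1(C)C[CH:5]=[N:1][CH:2]=[CH:7]1.[N:4]#[N:6]`.

Taken from left to right as drawn, each of the two reactions is a retro-Diels-Alder loss of dinitrogen from the bridged adduct of an azine and an alkene or allene.

Both members start from the same bridged bicycle, with C5 and C7 as bridgeheads. N6 and N4 form one bridge between them, N1 and C2 a second, and a methylene carbon and a quaternary carbon the third; the quaternary carbon is bonded to C7 and the methylene carbon to C5. Each right-hand side holds two molecules. One is dinitrogen. The other is a six-membered ring containing one nitrogen atom.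

The same bonds change in both reactions. C7-N4 breaks and N6-C5 breaks, which leaves N4 and N6 attached only to each other. N4-N6 rises to a triple bond, C7-C2 rises to a double bond, C5-N1 rises to a double bond, and N1-C2 drops to a single bond.

One group is changed from one member to the other: the methylsulfonyl member carries a methylsulfonyl group on the quaternary carbon, bonded through sulfur, where the acetyl member carries an acetyl group, bonded through its carbonyl carbon. On the left-hand side that quaternary carbon is next to the bridgehead C7, and the methylene carbon separates it from C5. The group therefore stands on no atom whose bonds change. On the right-hand side the quaternary carbon is a ring atom next to C7, at one end of the C7-C2 double bond.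

A reaction energy is, for both members, the difference between the separate, relaxed molecules of the two sides, left-hand side subtracted from right-hand side; reactants and products keep their gas-phase structures, and the solvent model is applied to these in a single-point calculation; the level B3LYP-D3(BJ)/def2-SVP and electronic energy are common to the four reaction energies; which member has the lower, that is the more negative, reaction energy is said only for differences above 1.0 kcal/mol.

In the gas phase the methylsulfonyl member shows a reaction energy of -34.3 kcal/mol, the acetyl member one of -31.1 kcal/mol: the methylsulfonyl member is lower in reaction energy by 3.2 kcal/mol.

The reaction energies in a conductor-like polarizable continuum model of acetonitrile are -32.8 kcal/mol (the methylsulfonyl member) and -28.5 kcal/mol (the acetyl member); the two differ by 4.3 kcal/mol, with the methylsulfonyl member the lower.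

On paper, the acetyl member's reaction forwards and the methylsulfonyl member's backwards add up to an exchange, whose energy is the acetyl member's reaction energy less the methylsulfonyl member's.

As the medium changes, the methylsulfonyl member's reaction energy shifts by +1.5 kcal/mol, the acetyl member's by +2.6 kcal/mol; with its sign, the difference is +3.2 kcal/mol before and +4.3 kcal/mol after the change, 1.1 kcal/mol apart.

For this class the count runs over 416 pairs, which draw on 385 reactions: the median shift of a reaction energy is 2.4 kcal/mol in size, the median change of a difference 0.3 kcal/mol; eight in ten differences change by 0.7 kcal/mol or less; ranking is possible in the gas phase for 191 pairs: in the conductor-like model of acetonitrile the ranking comes out the same in 157, opposite in none, too close to call in 34; this pair is one of the pairs counted for the class.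

For a pair of the class that was not counted, the difference in the conductor-like model of acetonitrile can be put equal to the one in the gas phase, a rule that is off by 0.7 kcal/mol or less eight times out of ten; the ranking is kept in 157 of 191 ranked pairs; a difference changes by 0.3 kcal/mol in the median, a reaction energy on its own shifts by 2.4 kcal/mol: at least twice as much; the counts compare one setting with the other and give no verdict on the continuum model.

In this pair the difference changes by 1.1 kcal/mol, outside the rule's 0.7 kcal/mol; the ranking is the same both times: the methylsulfonyl member lies lower in the gas phase and in the conductor-like model of acetonitrile.

How often such an estimate holds was counted on some computed cases of the class; for further cases it may hold less often.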